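`C=CC[N+:5](=[CH2:6])[O-:7].COB(OC)[CH:8]=[CH2:9]`

Two new bonds have to be made, C6-C8 and O7-C9, and the double bonds C6-N5 and C8-C9 each drop to a single bond. The whole change, with the reacting atoms labelled, is `C=CC[N+:5](=[CH2:6])[O-:7].COB(OC)[CH:8]=[CH2:9]>>C=CC[N:5]1[CH2:6][C@@H:8](B(OC)OC)[CH2:9][O:7]1`.

Take the left partner, `C=CC[N+:5](=[CH2:6])[O-:7]`. N5 carries the positive formal charge, the allyl group and a double bond to the methylene carbon C6, while O7, singly bonded to N5, carries the negative formal charge. The right partner, `COB(OC)[CH:8]=[CH2:9]`, has its double bond between C8 and C9: C8 bears the dimethoxyboryl group and C9 is a methylene end. C6 has to meet C8, and O7 has to meet C9. On the right of the arrow, N5, C6, C8, C9 and O7 stand in a five-membered ring. Both formal charges are gone, the boron group stands on C8, the allyl group stays on N5, and its own double bond is drawn unchanged.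

The step drawn here, read from left to right, is a 1,3-dipolar cycloaddition of a nitrone to an alkene.

The path followed here is exo, and the five atoms N5, C6, C8, C9 and O7 form the ring of its transition state.

What follows is electronic energy at B3LYP-D3(BJ)/def2-SVP in the gas phase, with each barrier counted from the complex of the two partners, wherever nothing else is named. The bond orders are of Wiberg's kind, in the IAO basis. The atoms to watch on the climb are C6 and C8, and O7 and C9. 25% into the stretch of the path in which the bonds change, the electronic energy at B3LYP-D3(BJ)/def2-SVP in the gas phase stands at 9.0 kcal/mol above the complex of the two partners; C6-C8 is 2.58 Å long (bond order 0.11), O7-C9 is 2.37 Å long (0.13).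

Where along this stretch does the transition state lie? The transition state lies at 53% of the stretch of the path in which the bonds change.

How high does it stand? The calculation puts the climb at a 14.5 kcal/mol barrier above the complex of the two partners, in electronic energy at B3LYP-D3(BJ)/def2-SVP in the gas phase. Beside it stands a 15.9 kcal/mol barrier above the complex of the two partners, in electronic energy at ωB97M-V/def2-TZVP//B3LYP-D3(BJ)/def2-SVP in the gas phase.

Is that saddle point early or late, going by how far C6-C8 and O7-C9 have come? Early or late is judged here by the bond orders: on average the two forming bonds have come 39% of their way at the transition state (early under 40%, late over 60%), which makes it early; the place on the way, in per cent of the stretch, is a second measure.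

Do C6-C8 and O7-C9 change together, or does one of the two run ahead of the other? Along the path O7-C9 and C6-C8 change together. Along the path the bonds change in one stage.

At the transition state itself, which of the two has come further? O7-C9 and C6-C8 are about equally far along at the transition state.

By what point of the stretch has each bond made half of its change? C6-C8 has made half of its change by 61% of the stretch of the path in which the bonds change, and O7-C9 has made half of its change by 60% of that stretch.

Beyond the transition state, the atoms to watch are again C6 and C8, and O7 and C9. 75% into the stretch of the path in which the bonds change, the electronic energy at B3LYP-D3(BJ)/def2-SVP in the gas phase stands at 7.5 kcal/mol above the complex of the two partners; C6-C8 is 1.93 Å long (bond order 0.69), O7-C9 is 1.82 Å long (0.67).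

The path goes on beyond the point at 75% of that stretch: the energy there is still 26.8 kcal/mol above the minimum at the product end of the path. The step as a whole comes with a reaction energy that comes to -19.3 kcal/mol between the minima at the two ends of the path, in electronic energy at B3LYP-D3(BJ)/def2-SVP in the gas phase.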